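How far does the barrier of this step depend on the calculation behind it, and what do I allow for on a next step of its kind?

Start with the groups on the reacting atoms, as drawn in `CO[C:9](=O)[CH-:7][N+:3](C)(C)[C@H:4](CC#N)[CH:8]=[CH2:5]>>CO[C:9](=O)[C@H:7]([CH2:5]/[CH:8]=[CH:4]/CC#N)[N:3](C)C`.

The step drawn here, read from left to right, is a [2,3]-sigmatropic rearrangement of an allylic sulfonium or ammonium ylide.

In the reactant, N3 carries the formal positive charge and two methyl groups. C7, bonded to N3, carries the formal negative charge, one hydrogen and the methyl ester group, attached through C9. The remaining group on N3 is C4, which bears one hydrogen and a cyanomethyl group and is bonded to C8. C8 carries one hydrogen and is double-bonded to the methylene end, C5.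

Between these atoms, C4-N3 breaks and C5-C7 forms. C8-C4 rises to a double bond, and C5-C8 drops to a single bond.

The product is neutral. Its stereocentre C7 now bears the dimethylamino nitrogen N3, the ester group, one hydrogen and the methylene carbon C5. The new double bond, drawn trans, joins C8 to C4, and C4 keeps its cyanomethyl group.

Counted from the reactant at its lowest located minimum: electronic energies, gas phase, geometries from B3LYP-D3(BJ)/def2-SVP throughout.

This step's barrier is 13.0 kcal/mol at M06-2X/def2-TZVP and 13.9 kcal/mol at ωB97M-V/def2-TZVP: it moves by +0.9 kcal/mol.

Computed alike, 67 steps of its class show a median move of +0.9 kcal/mol; the middle eight tenths reach from +0.5 kcal/mol to +1.5 kcal/mol: this step lies inside that span.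

Add the class's median to a barrier at M06-2X/def2-TZVP: in eight of ten or more of these steps the sum lay within 0.6 kcal/mol of the barrier at ωB97M-V/def2-TZVP; on a next step of the class allow for as much.

Left as they are, this step's two barriers are 0.9 kcal/mol apart; the sum with the median is 13.9 kcal/mol, 0.0 kcal/mol the distance left: within the allowance.

This step is itself among the 67 steps counted.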